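For the step `CC(C)/[N:7]=[CH:4]/[N:9](C)[C:8](C)=O>>CC(C)[N:7]([C:8](C)=O)/[CH:4]=[N:9]/C`, which bonds change between the labelled atoms, what does each reacting atom bear, and what is the barrier?

C8-N7 has to be made and C8-N9 has to be broken. The step drawn here, read from left to right, is a 1,3-shift of an acyl group between the two nitrogens of an amidine.

The reactant is one neutral open-chain molecule, and neither side of the step contains a ring. Its reacting atoms form the chain N7, C4, N9, with C8 attached to N9. N7 carries an isopropyl group, joined through that group's secondary carbon, which in turn bears two methyl groups. N7 is doubly bonded to C4. C4 is the amidine carbon: it carries one hydrogen and is singly bonded to N9. N9 has three single bonds, to C4, to a methyl group and to C8. C8 is the carbonyl carbon of an acetyl group, and it bears a methyl group and a doubly bonded oxygen beside its bond to N9.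

The acetyl group is the unit that changes nitrogen. Its oxygen and its methyl group remain on C8 as drawn. The hydrogen remains on C4, the isopropyl group on N7 and the methyl group on N9. C8-N9 breaks and C8-N7 forms. N9-C4 rises to a double bond, and C4-N7 drops to a single bond. In the product, `C/[N:9]=[CH:4]/[N:7]([C:8](C)=O)C(C)C`, N7 is an amide nitrogen bearing the acetyl group, the isopropyl group and C4, while N9 bears its methyl group and the new double bond to C4.

Gas phase, electronic energies, barriers from the reactant at its lowest located minimum; the geometries come from B3LYP-D3(BJ)/def2-SVP. This step's barrier is 43.3 kcal/mol at M06-2X/def2-TZVP and 41.6 kcal/mol at ωB97M-V/def2-TZVP: it moves by -1.7 kcal/mol. In its class, 59 steps computed alike, the same change comes to -1.8 kcal/mol in the median and to between -2.1 kcal/mol and -1.3 kcal/mol in eight of ten: this step lies inside that span. A next step of this class computed alike: its barrier at M06-2X/def2-TZVP plus the class's median, give or take 0.5 kcal/mol, is what to expect at ωB97M-V/def2-TZVP: it held in eight of ten or more of these steps. For this step too the sum came within the allowance: 41.5 kcal/mol, 0.1 kcal/mol from its barrier at ωB97M-V/def2-TZVP; without the median added the miss is 1.7 kcal/mol; this step is one of the 59 steps counted.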